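On seeing the structures, the forecaster thought of a shift of the isopropyl group from one end of a three-carbon chain to the other. The forecaster reasoned that reactant and product would carry the same functional groups, and it reasoned that no thermodynamic push should exist in either direction. From that near-degeneracy the forecaster inferred that the transition state should be central. The migrating carbon was expected to bridge the chain, and the forecaster pictured it about equally distant from the carbon it leaves and the carbon it joins. For the barrier, the forecaster argued that a thermal alkyl shift of this kind should have no easy one-step passage. It reasoned that one mode of migration would be poor in orbital terms, and it thought that the other would be geometrically hard for a secondary carbon flanked by two methyl groups. The forecaster thought that a secondary carbon should tolerate partial loss of bonding a little more readily than a primary one. The height it guessed rested on these arguments.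

Now the structures as drawn. The reactant is `[H]/N=[C:8](\[CH:7]=[C:3]=[NH:6])[CH:5](C)C` and the product is `[H]/[N:6]=[C:3](/[CH:7]=[C:8]=N)[CH:5](C)C`. In the reactant the isopropyl carbon C5 is bonded to C8, which bears an imine nitrogen, and C8 is bonded to C7, which is bonded to C3, the middle carbon of the cumulated unit whose nitrogen is N6. Between reactant and product C5-C8 breaks and C5-C3 forms. In the product C3 is the imine carbon and C8 sits in the cumulated unit. At the saddle point the reacting atoms C5, C8, C7 and C3 make a ring of four.

How far is C5 from each of its two partners there? The calculation gives 2.21 Å for C5-C3 and 2.19 Å for C5-C8 at the transition state. Before any bond orders, a word on terms: by bond order is meant the Wiberg bond order in the IAO basis, by charge the IAO charge, at B3LYP-D3(BJ)/def2-SVP on the data set's geometries. The calculation gives a C5-C3 bond order of 0.34 at the transition state and a C5-C8 bond order of 0.36. Inside the chain it gives a C8-C7 bond order of 1.38 and a C7-C3 bond order of 1.34. On how much each migrating bond has changed: C5-C3 has made 35% of its change in bond order, and C5-C8 has made 63% of its change in bond order. As a summary of the pair, on average the two forming and breaking bonds stand at 49% of their change in bond order. The charges come out as -0.20 e on C5, with 0.26 e on C8 and 0.26 e on C3.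

That leaves the energies. For these, the level is B3LYP-D3/TZVP in the gas phase and the energies are given in electronic energy, unless something else is named; a barrier is counted from the reactant as the data set optimised it on its own. The energies are the RGD1 data set's own, at B3LYP-D3/TZVP; the set assigned the saddle point to this reaction with a trained classifier and reports no path followed from it at a DFT level; bond orders and charges are ours, at B3LYP-D3(BJ)/def2-SVP on the data set's geometries. The calculation gives a reaction energy of 0.0 kcal/mol in electronic energy at B3LYP-D3/TZVP in the gas phase (between the molecules of the two sides, each as the data set optimised it on its own). For the forward direction it gives a 73.5 kcal/mol barrier in electronic energy at B3LYP-D3/TZVP in the gas phase (above the reactant as the data set optimised it on its own). For the way back it gives a reverse barrier of 73.5 kcal/mol in electronic energy at B3LYP-D3/TZVP in the gas phase (above the product as the data set optimised it on its own).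

Now the verdicts, item by item. On the position of the saddle point: the blind forecast that the transition state would be central holds: this is a central transition state. On the forming bond: the blind forecast of 2.15 Å for C5-C3 at the transition state was 0.06 Å too short, which counts as a hit. On the breaking bond: the forecast of 2.15 Å for C5-C8 was 0.04 Å too short, which counts as a hit. On the barrier: the blind forecast of 45.0 kcal/mol for the barrier in electronic energy at B3LYP-D3/TZVP in the gas phase (above the reactant as the data set optimised it on its own) was 28.5 kcal/mol too low.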